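Start with the ring of five reacting atoms at the transition state of `CC(C)/[CH:8]=[S+:9]/[O-:3].C[C:5]#[C:2]CO>>CC(C)[C@@H:8]1[S:9][O:3][C:5](C)=[C:2]1CO`: C8, S9 and O3 on one molecule, C5 and C2 on the other. What does the drawing say about that ring? C8 carries an isopropyl group and a hydrogen, S9 bears the formal positive charge and O3 the formal negative one. C5 carries a methyl group, and C2 carries a hydroxymethyl group. Two bonds form, C8-C2 and O3-C5. C8-S9 drops to a single bond, and C2-C5 is drawn triple on the left and double on the right. The product is a five-membered ring in which S9 is bonded to O3 and C5 is double-bonded to C2.

The step drawn here, read from left to right, is a 1,3-dipolar cycloaddition of a sulfine (a thiocarbonyl oxide) to an alkyne. This sulfine has two forms, and this step starts from the one with the larger group on carbon across from the oxygen; its barrier and reaction energy count from that form alone.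

All of this can be read from the structures. The height of the barrier between the two sides cannot. How high is it? A careful reader asks more: a height measured from what, in what kind of energy, by which method? A figure is worth quoting only with those answers attached. Those answers belong up front: energies are given in electronic energy at ωB97M-V/def2-TZVP//B3LYP-D3(BJ)/def2-SVP in the gas phase and a barrier is counted from the separated molecules, unless something else is named. The calculation finds a barrier of 21.1 kcal/mol in electronic energy above the separated molecules at ωB97M-V/def2-TZVP//B3LYP-D3(BJ)/def2-SVP in the gas phase.

Is that figure tied to the chosen method? The test is to keep the geometries fixed and to exchange only the method behind the energy. Side by side, on the geometries optimised at B3LYP-D3(BJ)/def2-SVP, the saddle point's and those of the minima on both sides, the barrier in electronic energy above the separated molecules in the gas phase comes to 10.7 kcal/mol at B3LYP-D3(BJ)/def2-SVP, 10.5 kcal/mol at PBE0-D3(BJ)/def2-SVP, 23.7 kcal/mol at ωB97X-D/def2-TZVP and 21.1 kcal/mol at ωB97M-V/def2-TZVP.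

Each of these is to be read against the method that made the geometries. Two of those comparisons can be taken singly. In electronic energy in the gas phase, the change from B3LYP-D3(BJ)/def2-SVP to PBE0-D3(BJ)/def2-SVP//B3LYP-D3(BJ)/def2-SVP moves the barrier, counted from the separated molecules, by 0.2 kcal/mol: the two values count as about the same. The next comparison puts the same question to another method. In electronic energy in the gas phase, the change from B3LYP-D3(BJ)/def2-SVP to ωB97X-D/def2-TZVP//B3LYP-D3(BJ)/def2-SVP raises the barrier, counted from the separated molecules, by 13.0 kcal/mol.

What of the surroundings? So far the molecules have had none. Four further calculations address this, two for each of two solvents. At B3LYP-D3(BJ)/def2-SVP, in electronic energy, a conductor-like polarizable continuum model of acetonitrile in place of the gas phase raises the barrier, counted from the separated molecules, by 2.6 kcal/mol. At B3LYP-D3(BJ)/def2-SVP, in electronic energy, the SMD (solvation model based on density) continuum model of acetonitrile in place of the gas phase raises the barrier, counted from the separated molecules, by 2.9 kcal/mol. The second solvent gets the same pair of models. At B3LYP-D3(BJ)/def2-SVP, in electronic energy, a conductor-like polarizable continuum model of toluene in place of the gas phase raises the barrier, counted from the separated molecules, by 1.5 kcal/mol. At B3LYP-D3(BJ)/def2-SVP, in electronic energy, the SMD (solvation model based on density) continuum model of toluene in place of the gas phase raises the barrier, counted from the separated molecules, by 2.3 kcal/mol.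

One question is left: where does the step lead once the saddle point is crossed? The step has a -49.4 kcal/mol reaction energy in electronic energy between the minima at the two ends of the path at ωB97M-V/def2-TZVP//B3LYP-D3(BJ)/def2-SVP in the gas phase. The step also has a -59.7 kcal/mol reaction energy in electronic energy between the minima at the two ends of the path at B3LYP-D3(BJ)/def2-SVP in the gas phase.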